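Let us start with what we can read off the drawing, `C=[CH:1]/[CH:3]=[CH:6]\N[N:2]=[CH2:4]`. C1 is an inner vinyl carbon: it carries H1, a terminal methylene group on one side and C3 on the other. C3 is doubly bonded to C6, and C6 bears an amine nitrogen with its own hydrogen. That nitrogen is bonded to N2, and N2 is doubly bonded to the terminal methylene carbon C4. In the product, `C=[C:1]=[CH:3][CH:6]1N[N:2]1[CH3:4]`, the former H1 sits on C4, which is now a methyl group on N2. C6, N2 and the amine nitrogen make a ring of three atoms, and C1 is the middle carbon of an allene.

So the list of changes is short. C1-H1 breaks, C4-H1 forms, and N2-C6 forms. C1-C3 rises to a double bond, C6-C3 drops to a single bond, and C4-N2 drops to a single bond. The reacting atoms H1, C1, C3, C6, N2 and C4 make a ring of six atoms at the transition state.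

What would one expect from the structures alone? The forecaster reasoned that the step destroys conjugation while it builds a small ring and an allene, so it expected a late transition state and a very high barrier. The forecaster thought that the vinylic bond to H1 is stiff and that C1 would gain nothing until the allene exists, so the stretch of C1-H1 should run ahead of the capture by C4. The forecaster argued that N2 would attack C6 only once the hydrogen transfer has disrupted the double bond to C4. The ring closure should therefore come as a second stage behind the single transition state.

Now we walk the path, and we need two conventions on the board. For the energies, the level is B3LYP-D3(BJ)/def2-SVP in the gas phase and the energies are given in electronic energy, unless something else is named; a barrier is counted from the minimum at the reactant end of the path. For the bonds, by bond order is meant the Wiberg bond order in the IAO basis.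

We look at the reactant end of the stretch and ask where H1 stands between its two carbons, and how close N2 is to C6. The calculation gives us a point there: 2% into the stretch of the path in which the bonds change, the electronic energy at B3LYP-D3(BJ)/def2-SVP in the gas phase stands at 34.5 kcal/mol above the minimum at the reactant end of the path; C4-H1 is 1.92 Å long (bond order 0.05), N2-C6 is 2.10 Å long (0.07), C1-H1 is 1.10 Å long (0.87).

Next we ask how high the top is. The calculation gives a 61.5 kcal/mol barrier in electronic energy above the minimum at the reactant end of the path at B3LYP-D3(BJ)/def2-SVP in the gas phase. Right beside it we write a 59.8 kcal/mol barrier in electronic energy above the minimum at the reactant end of the path at ωB97M-V/def2-TZVP//B3LYP-D3(BJ)/def2-SVP in the gas phase. On the height: the blind forecast of 58.0 kcal/mol for the barrier in electronic energy above the minimum at the reactant end of the path at B3LYP-D3(BJ)/def2-SVP in the gas phase came out 3.5 kcal/mol too low.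

Where on the stretch does that top sit? By the calculation, the transition state lies at 53% of the stretch of the path in which the bonds change. On the position: the blind forecast that the transition state would be late does not hold: judged by how far the bond changes have come, the transition state is central.

What about H1 and its two carbons? In the calculation, C1-H1 is half changed at 50% of the stretch of the path in which the bonds change, and C4-H1 is half changed at 51% of that stretch. On the sequence: the blind forecast that C1-H1 would change before C4-H1 along the path stays open: the calculation does not settle it.

That leaves the three-membered ring, and the question is where N2-C6 stands once we are past the top. On the product side the calculation gives this point: 75% into the stretch of the path in which the bonds change, the electronic energy at B3LYP-D3(BJ)/def2-SVP in the gas phase stands at 53.2 kcal/mol above the minimum at the reactant end of the path; C4-H1 is 1.12 Å long (bond order 0.83), N2-C6 is 1.68 Å long (0.76), C1-H1 is 1.74 Å long (0.11).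

The remaining matter is the shape of the whole profile: the blind forecast that the path would run in two stages does not hold: the path runs in one stage.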